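In the diazo compound `CC(=O)[CH:3]=[N+:1]=[N-:4]`, C3 carries an acetyl group and one hydrogen, and the chain C3, N1, N4 runs out from it, with the formal plus charge on N1 and the formal minus charge on N4. In the alkyne `c1cc(C[C:7]#[CH:8])co1`, C8 is the terminal carbon with its hydrogen, and C7 carries a methylene group that leads to a furan ring, attached at a ring carbon that is not next to the oxygen. The product is `CC(=O)[C@@H:3]1[N:1]=[N:4][C:7](Cc2ccoc2)=[CH:8]1`, with a five-membered ring of C3, N1, N4, C7 and C8. As drawn, from left to right, this step is a 1,3-dipolar cycloaddition of a diazo compound to an alkyne. C3-C8 forms, tying the carbon with the acetyl group to the terminal alkyne carbon, and N4-C7 forms, tying the end nitrogen to the alkyne carbon with the methylene group. These are the two new bonds, and no bond is gone outright. C3-N1 drops to a single bond, and the triple bond between C7 and C8 becomes a ring double bond. The product carries no formal charges. C3 ends up as a saturated ring carbon with four different neighbours: hydrogen, the acetyl carbon, N1 and C8. The product is drawn with one configuration at that carbon. One set of geometries, optimised at B3LYP-D3(BJ)/def2-SVP, serves both levels; by reaction energy is meant the difference between the separate, relaxed molecules of the two sides; all energies are electronic energies in the gas phase. The reaction energy of this step is -45.9 kcal/mol at M06-2X/def2-TZVP, -51.3 kcal/mol at ωB97M-V/def2-TZVP: a shift of -5.4 kcal/mol. Among the 479 steps counted for this class, the same change of level shifts the reaction energy by -5.3 kcal/mol in the median, by -6.2 kcal/mol to -4.4 kcal/mol in eight of ten; this step, one of those counted, lies inside that span. Given a further step of the class, its reaction energy at M06-2X/def2-TZVP less 5.3 kcal/mol stands for the one at ωB97M-V/def2-TZVP, usually to within 0.9 kcal/mol, as far as that span reaches from the median; the margin tells how well the one level can stand in for the other in this class, not how accurate either is. Applied to this step, the rule turns -45.9 kcal/mol into -51.2 kcal/mol (less 5.3 kcal/mol); the value computed at ωB97M-V/def2-TZVP is -51.3 kcal/mol; the difference, 0.1 kcal/mol, is inside the margin.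

How often such an estimate holds was counted on some computed cases of the class; for further cases it may hold less often.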